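The step under study is `CO[C@H:2]([CH:9]=[CH2:8])[C@@H:7](C(F)(F)F)[CH:4]=[CH2:6]>>CO/[CH:2]=[CH:9]\[CH2:8][CH2:6]/[CH:4]=[CH:7]/C(F)(F)F`. A methoxy group sits on C2 and a trifluoromethyl group on C7, and these two carbons are bonded to each other. C2 also carries the vinyl group made of C9 and C8, and C7 carries the vinyl group made of C4 and C6. As drawn, C2-C7 breaks and C8-C6 forms. C9-C2 rises to a double bond, C7-C4 rises to a double bond, C8-C9 drops to a single bond and C4-C6 drops to a single bond. The step drawn here, read from left to right, is a Cope rearrangement. The reacting atoms form a ring of six atoms at the saddle point, lying roughly as in the chair form of cyclohexane.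

From these structures one would expect the oxygen lone pair on C2 to conjugate with the developing double bond to C9. The forecaster reasoned that this should stabilise the transition state. The forecaster argued that the trifluoromethyl group should weaken C2-C7 by polarization. A donor at one end of that bond and an acceptor at the other should cooperate in its cleavage. The forecaster expected a barrier clearly below that of the parent rearrangement. The forecaster also expected the product to be favoured. Two terminal alkenes should become two internal alkenes, and one of these should gain conjugation with the oxygen lone pair. The two substituents on adjacent saturated carbons should move to opposite ends of the chain. The trifluoromethyl group on an alkene carbon and the geometry of the enol ether should give back part of that gain.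

Here the level is ωB97M-V/def2-TZVP//B3LYP-D3(BJ)/def2-SVP in the gas phase, energies are told in electronic energy and a barrier is measured from the reactant at its lowest located minimum, save where something else is named. The calculation finds a barrier that comes to 36.6 kcal/mol above the reactant at its lowest located minimum, in electronic energy at ωB97M-V/def2-TZVP//B3LYP-D3(BJ)/def2-SVP in the gas phase. The blind forecast of 27.0 kcal/mol for the barrier in electronic energy above the reactant at its lowest located minimum at ωB97M-V/def2-TZVP//B3LYP-D3(BJ)/def2-SVP in the gas phase turned out 9.6 kcal/mol too low.

The path has a starting point of its own, with a barrier that comes to 36.6 kcal/mol above the minimum at the reactant end of the path, in electronic energy at ωB97M-V/def2-TZVP//B3LYP-D3(BJ)/def2-SVP in the gas phase.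

Other levels can be applied to the same structures. On the geometries optimised at B3LYP-D3(BJ)/def2-SVP, the saddle point's and those of the minima on both sides, the barrier in electronic energy above the reactant at its lowest located minimum in the gas phase comes to 28.6 kcal/mol at B3LYP-D3(BJ)/def2-SVP, 34.0 kcal/mol at M06-2X/6-311+G(d,p), 34.3 kcal/mol at M06-2X/def2-TZVP and 36.6 kcal/mol at ωB97M-V/def2-TZVP. Each of the next two shifts has the level of the geometries as its base. With B3LYP-D3(BJ)/def2-SVP as the reference, M06-2X/6-311+G(d,p)//B3LYP-D3(BJ)/def2-SVP gives a barrier, counted from the reactant at its lowest located minimum, that is 5.4 kcal/mol higher, in electronic energy in the gas phase. In the same comparison, with B3LYP-D3(BJ)/def2-SVP as the reference, M06-2X/def2-TZVP//B3LYP-D3(BJ)/def2-SVP gives a barrier, counted from the reactant at its lowest located minimum, that is 5.7 kcal/mol higher, in electronic energy in the gas phase.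

The step leads on to its product. The two species show a -5.0 kcal/mol reaction energy between the reactant and the product, each at its lowest located minimum, in electronic energy at ωB97M-V/def2-TZVP//B3LYP-D3(BJ)/def2-SVP in the gas phase. The path shows a -5.0 kcal/mol reaction energy between the minima at the two ends of the path, in electronic energy at ωB97M-V/def2-TZVP//B3LYP-D3(BJ)/def2-SVP in the gas phase. The geometry level gives a -7.1 kcal/mol reaction energy between the minima at the two ends of the path, in electronic energy at B3LYP-D3(BJ)/def2-SVP in the gas phase. The blind forecast of -9.0 kcal/mol for the reaction energy in electronic energy between the reactant and the product, each at its lowest located minimum at ωB97M-V/def2-TZVP//B3LYP-D3(BJ)/def2-SVP in the gas phase turned out 4.0 kcal/mol too low.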